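Look at the one thing that differs between these two anions: a trifluoromethoxy group in `O=C([O-])c1noc2cc(Cl)c(OC(F)(F)F)cc12` and a methoxy group in `COc1cc2c(C(=O)[O-])noc2cc1Cl`. Everything else is identical, the chlorine next door included. Where does that group stand relative to the reaction? Here is the step as drawn for the trifluoromethoxy member: `FC(F)(F)Oc1cc2[c:7]([C:3](=[O:6])[O-:4])[n:1][o:8][c:9]2cc1Cl>>[O:6]=[C:3]=[O:4].FC(F)(F)Oc1cc([C:7]#[N:1])[c:9]([O-:8])cc1Cl`. You can read two breaking bonds off that drawing. C3-C7 breaks and carbon dioxide leaves. N1-O8 breaks and the five-membered ring opens. C7 and N1 end as the cyano group, and O8 ends on C9 with the negative charge. Now find the varied group: it stands on a carbon of the six-membered ring, and that carbon is neither a reacting atom nor bonded to one. Two questions are open, then. What does this swap do to the barrier? And what do you find at each transition state, bond by bond?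

One convention first: read every energy as electronic energy at ωB97M-V/def2-TZVP on geometries from B3LYP-D3(BJ)/ma-def2-SVP (with p functions on hydrogen) in a conductor-like polarizable continuum model of acetonitrile unless the sentence names something else, and every barrier as measured from the reactant at its lowest located minimum; the geometries were optimised in that medium too. Now the barrier. In the calculation, going from the trifluoromethoxy member to the methoxy member raises the barrier in electronic energy above the reactant at its lowest located minimum at ωB97M-V/def2-TZVP//B3LYP-D3(BJ)/ma-def2-SVP (with p functions on hydrogen) in a conductor-like polarizable continuum model of acetonitrile by 2.6 kcal/mol, from 26.7 kcal/mol to 29.3 kcal/mol.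

Next, open up each saddle point. The bond orders are of Wiberg's kind, in the IAO basis, at B3LYP-D3(BJ)/ma-def2-SVP (with p functions on hydrogen). Of the two breaking bonds, which one has come further? In the optimised structures, at the transition state of the trifluoromethoxy member, C3-C7 is less advanced than N1-O8. And with the methoxy group in place? Here, at the transition state of the methoxy member, C3-C7 is less advanced than N1-O8. How do the two members compare in the progress of each bond and in how evenly the pair changes? The two members are about the same in the mean share of their change in bond order that the two breaking bonds have made, the share of its change in bond order that C3-C7 has made, the share of its change in bond order that N1-O8 has made and the synchronicity, all at the transition state. Where on the path does the saddle point lie? As computed, the transition state is central in both members.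

Now you follow the path down to its end. Where does the step finish? The reaction energy in electronic energy between the separate, relaxed molecules of the two sides at ωB97M-V/def2-TZVP//B3LYP-D3(BJ)/ma-def2-SVP (with p functions on hydrogen) in a conductor-like polarizable continuum model of acetonitrile for the methoxy member, -21.6 kcal/mol, is higher than that for the trifluoromethoxy member, -26.0 kcal/mol. And the two barriers from the method that supplied the geometries? The barrier in electronic energy above the reactant at its lowest located minimum at B3LYP-D3(BJ)/ma-def2-SVP (with p functions on hydrogen) in a conductor-like polarizable continuum model of acetonitrile for the trifluoromethoxy member, 18.8 kcal/mol, is lower than that for the methoxy member, 21.5 kcal/mol.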